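`Cl[C:5]1=[CH:8][CH:2]=[CH:4]C1.O=C[C:7](Cl)=[CH2:9]`

Six carbon atoms, C5, C8, C2, C4, C9 and C7, make up the ring of reacting atoms at the saddle point of this cycloaddition. The diene `Cl[C:5]1=[CH:8][CH:2]=[CH:4]C1` carries a chlorine atom on C5, one terminus of its conjugated unit, and C4 is the other terminus. The alkene `O=C[C:7](Cl)=[CH2:9]` bears both a chlorine atom and the aldehyde group on C7, while C9 is a plain methylene end. Joining the two molecules means that C5-C7 forms and C4-C9 forms. Within the diene, C5-C8 drops to a single bond and C2-C4 drops to a single bond, whereas C8-C2 rises to a double bond. In the alkene, C7-C9 drops to a single bond. The result is the bicyclic aldehyde `O=C[C@@:7]1(Cl)[C@:5]2(Cl)C[C@@H:4]([CH:2]=[CH:8]2)[CH2:9]1`, in which C5 and C7, each holding a chlorine atom, are direct neighbours. The transition state has the endo shape, with the alkene partner s-cis. The saddle point and the minima on both sides were optimised at B3LYP-D3(BJ)/def2-SVP, and every other level named below is a single point on those structures.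

Two questions are open. How high is the barrier at the level of the geometries? What does each of the other levels make of the same step?

A convention comes before any energy: energies are given in electronic energy at B3LYP-D3(BJ)/def2-SVP in the gas phase, unless something else is named, and a barrier is counted from the separated molecules. For the approach of the two molecules the optimisation yields a barrier in electronic energy above the separated molecules at B3LYP-D3(BJ)/def2-SVP in the gas phase that comes to 3.0 kcal/mol. The next level in the series returns a barrier in electronic energy above the separated molecules at B3LYP/def2-SVP//B3LYP-D3(BJ)/def2-SVP in the gas phase that comes to 13.9 kcal/mol. A third level provides a barrier in electronic energy above the separated molecules at PBE0-D3(BJ)/def2-SVP//B3LYP-D3(BJ)/def2-SVP in the gas phase that comes to 1.1 kcal/mol. Then comes a barrier in electronic energy above the separated molecules at M06-2X/6-31G(d)//B3LYP-D3(BJ)/def2-SVP in the gas phase that comes to 6.9 kcal/mol. The final entry of the series is a barrier in electronic energy above the separated molecules at M06-2X/def2-TZVP//B3LYP-D3(BJ)/def2-SVP in the gas phase that comes to 9.6 kcal/mol.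

The energy of the product side is treated in the same order. The geometries' own level has a reaction energy of -28.1 kcal/mol in electronic energy between the separate, relaxed molecules of the two sides at B3LYP-D3(BJ)/def2-SVP in the gas phase. It is accompanied by a reaction energy of -17.2 kcal/mol in electronic energy between the separate, relaxed molecules of the two sides at B3LYP/def2-SVP//B3LYP-D3(BJ)/def2-SVP in the gas phase. There is also a reaction energy of -37.5 kcal/mol in electronic energy between the separate, relaxed molecules of the two sides at PBE0-D3(BJ)/def2-SVP//B3LYP-D3(BJ)/def2-SVP in the gas phase. The remaining pair consists of a reaction energy of -33.1 kcal/mol in electronic energy between the separate, relaxed molecules of the two sides at M06-2X/6-31G(d)//B3LYP-D3(BJ)/def2-SVP in the gas phase and a reaction energy of -27.0 kcal/mol in electronic energy between the separate, relaxed molecules of the two sides at M06-2X/def2-TZVP//B3LYP-D3(BJ)/def2-SVP in the gas phase.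

The shifts of the barrier against the geometries' own level are taken in that order as well. Going from B3LYP-D3(BJ)/def2-SVP to B3LYP/def2-SVP//B3LYP-D3(BJ)/def2-SVP, in electronic energy in the gas phase, raises the barrier, counted from the separated molecules, by 10.9 kcal/mol. Going from B3LYP-D3(BJ)/def2-SVP to PBE0-D3(BJ)/def2-SVP//B3LYP-D3(BJ)/def2-SVP, in electronic energy in the gas phase, lowers the barrier, counted from the separated molecules, by 1.9 kcal/mol. Going from B3LYP-D3(BJ)/def2-SVP to M06-2X/6-31G(d)//B3LYP-D3(BJ)/def2-SVP, in electronic energy in the gas phase, raises the barrier, counted from the separated molecules, by 3.9 kcal/mol. Going from B3LYP-D3(BJ)/def2-SVP to M06-2X/def2-TZVP//B3LYP-D3(BJ)/def2-SVP, in electronic energy in the gas phase, raises the barrier, counted from the separated molecules, by 6.7 kcal/mol.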